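The forecaster could see the structures, the bonds that change, the level, the medium and the question. It could see no number of the calculation. I stand where it stood. The step as drawn is `C[N:4]([SiH3:8])[C:7](c1c(F)c(F)c(F)c(F)c1F)=[O:2]>>C/[N:4]=[C:7](\c1c(F)c(F)c(F)c(F)c1F)[O:2][SiH3:8]`. The step drawn here, read from left to right, is a 1,3-shift of a silyl group from nitrogen to oxygen.

I read the left side. N4 carries a methyl group, the silyl group and C7. C7 carries O2 as a carbonyl oxygen, and it also carries a pentafluorophenyl ring. Now I read the right side. N4 is bonded to the methyl group and C7 alone. Si8 is bonded to O2. So Si8-N4 breaks and Si8-O2 forms. N4-C7 rises to a double bond. C7-O2 drops to a single bond. Those are the four atoms I watch.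

Now I follow the forecaster's reasoning. The forecaster pictured silicon bridging N4 and O2 with both bonds long and partial. The forecaster reasoned that silicon would tolerate such bridging well, so these shifts should have low barriers next to carbon analogues. It argued that the bridged geometry would still keep the barrier above zero. It reasoned that the pentafluorophenyl ring would draw electron density from O2, and that O2 would then be a weaker nucleophile toward silicon. The forecaster expected the balance of these effects to be a modest rise in the barrier over an alkyl analogue. For the lengths, it expected Si8-N4 to be clearly stretched from a normal bond. Si8-O2 should likewise be elongated next to a normal silyl ether bond. The forecaster judged that the near-symmetric bridge would place the transition state at the centre.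

I commit to that and turn to the calculation. It locates a transition state with a single imaginary frequency of 291i cm-1. I take the bond that breaks. The calculation starts from Si8-N4 measuring 1.80 Å at the reactant end of the path. The optimised transition state has Si8-N4 measuring 2.03 Å at the transition state; the forecast of 2.10 Å for Si8-N4 came out 0.07 Å too long, which counts as a hit. Now I take the bond that forms. The transition state has Si8-O2 measuring 1.94 Å; the forecast of 2.05 Å for Si8-O2 came out 0.11 Å too long, which counts as a hit. The finished bond has Si8-O2 measuring 1.72 Å at the product end of the path.

Lengths alone leave me short of an answer. How far have the bonds come? Bond orders are Wiberg bond orders in the IAO basis and charges are IAO charges, at B3LYP-D3(BJ)/def2-SVP. The transition state shows an Si8-O2 bond order of 0.44 at the transition state and an Si8-N4 bond order of 0.46. The two bonds around C7 stand at the transition state with an N4-C7 bond order of 1.55 and a C7-O2 bond order of 1.29. Si8-O2 has covered 58% of the way to its product bond order. Si8-N4 has covered 46% of the way to its product bond order. On average the two forming and breaking bonds stand at 52% of their change in bond order. I note a synchronicity of 0.88 at the transition state. The motion at the saddle comes next. Of the stretching of the two forming and breaking bonds in the imaginary mode, Si8-O2 makes up 56%. Of the stretching of the two forming and breaking bonds in the imaginary mode, Si8-N4 makes up 44%. On the look of this saddle, the blind forecast that the transition state would be central holds: this is a central transition state.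

What do the atoms carry? I pair each atom with itself. At the reactant end I find Si8 with a charge of 0.75 e at the reactant end of the path, and the transition state has Si8 with a charge of 0.78 e at the transition state. At the reactant end I find N4 with a charge of -0.42 e at the reactant end of the path, and the transition state has N4 with a charge of -0.33 e at the transition state. At the reactant end I find O2 with a charge of -0.45 e at the reactant end of the path, and the transition state has O2 with a charge of -0.52 e at the transition state.

Energy remains. What follows is electronic energy at ωB97M-V/def2-TZVP on geometries from B3LYP-D3(BJ)/def2-SVP in the gas phase wherever nothing else is named, with each barrier counted from the minimum at the reactant end of the path. The path runs in one stage. For the whole step I write down a reaction energy in electronic energy between the minima at the two ends of the path at ωB97M-V/def2-TZVP//B3LYP-D3(BJ)/def2-SVP in the gas phase that comes to 2.5 kcal/mol. Now the height of the saddle. The climb comes out as a 12.9 kcal/mol barrier in electronic energy above the minimum at the reactant end of the path at ωB97M-V/def2-TZVP//B3LYP-D3(BJ)/def2-SVP in the gas phase. The blind forecast of 26.0 kcal/mol for the barrier in electronic energy above the minimum at the reactant end of the path at ωB97M-V/def2-TZVP//B3LYP-D3(BJ)/def2-SVP in the gas phase came out 13.1 kcal/mol too high.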